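`c1cncc(-c2ccc([C:3]3=[CH:2][C:1](=[O:6])[C:7](=[O:9])[O:4]3)cc2)c1`

C3 of `c1cncc(-c2ccc([C:3]3=[CH:2][C:1](=[O:6])[C:7](=[O:9])[O:4]3)cc2)c1` carries a para-disubstituted benzene ring, whose opposite carbon holds a pyridine ring joined through the position meta to its nitrogen. The two products are `c1cncc(-c2ccc([C:3]([CH:2]=[C:1]=[O:6])=[O:4])cc2)c1` and `[C-:7]#[O+:9]`. As drawn, from left to right, this step is a loss of carbon monoxide from a furan-2,3-dione to an alpha-oxoketene. The reactant is built on a five-membered ring. Going round it from the aryl-bearing carbon, the ring atoms are C3, C2, C1, C7 and O4. C3 is the one ring carbon with a carbon substituent outside the ring; it is double-bonded to C2 and single-bonded to the ring oxygen O4. C2 carries one hydrogen and stands between C3 and C1. C1 bears the oxygen O6 and is bonded to C7. C7 bears the oxygen O9 and closes the ring through O4. C7 is the carbonyl carbon of a cyclic ester, and C1 is that of a ketone. The two carbonyl groups stand on adjacent ring atoms. Apart from its bonds to O4, O9 and C1, C7 has no further substituent. The aryl group stays on C3 throughout the step, and as drawn the benzene and pyridine rings are unchanged.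

Two bonds break, both at C7: O4-C7 breaks and C7-C1 breaks. C7 leaves with O9 as carbon monoxide, drawn with a negative formal charge on carbon and a positive formal charge on oxygen, and C7-O9 rises to a triple bond. No bond forms between atoms that are unbonded in the reactant. The ring opens, and an open chain remains that runs from O4 through C3, C2 and C1 to O6. O4-C3 rises to a double bond, and C3 becomes a ketone carbon with the aryl group on it. C2-C3 drops to a single bond. C1-C2 rises to a double bond. C1 then has double bonds to C2 and to O6; the link from C1 to O6 is drawn double on both sides of the reaction. C2 keeps its hydrogen and stands between the ketone carbon C3 and the ketene carbon C1. The reactant and both products are neutral overall.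

At B3LYP-D3(BJ)/def2-SVP in the gas phase: electronic energies, counted from the minimum at the reactant end of the path; a bond's progress is the share made of its change in Wiberg bond order between the path's two ends. The barrier comes to 28.5 kcal/mol, the reaction energy to +19.3 kcal/mol. At the saddle point O4-C7 measures 2.07 Å (bond order 0.25) and C7-C1 measures 2.08 Å (bond order 0.35). At the saddle point the two breaking bonds have come 68% of their way on the mean; its class, 158 steps computed alike, has a median of 69%, with eight of ten from 65% to 74%: this step lies inside that span. Up to a reaction energy of +18.8 kcal/mol, their median, these steps make up the less uphill half, with saddle points at a median of 67%; the other half at 72%: in this class the bonds have come less far at the saddle points of the less uphill steps; this step is of the more uphill half. Its class beside two others computed alike, in the order of their median reaction energies; each gives that median and the median of how far the bonds have come at the saddle points: 67 steps of the kind a diimide reduction of an alkyne: -89.5 kcal/mol, 15%; 90 steps of the kind a Wolff rearrangement: -23.2 kcal/mol, 40%; this step's own class, 158 steps: +18.8 kcal/mol, 69%. Of every 100 steps of this step's class 78 have the bond in O4-C7's place further along at the saddle point, 0 the one in C7-C1's place, and in 22 the two are level or no call can be made; in this step O4-C7 is the further along. Eight of ten or more of the steps of this step's class keep within 5 points of its median; allow for as much on a next step of the class; less far the less uphill that next step is. At the more reliable ωB97M-V/def2-TZVP the median reaction energy for the Wolff rearrangement would be about -33 kcal/mol in place of -23.2 kcal/mol.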